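At the reactant end of the path stand two partners, each still with the bonds it is drawn with. The reaction as drawn is `N#CC[C:7]#[N+:5][S-:2].C[C:9](c1c(F)c(F)c(F)c(F)c1F)=[O:3]>>C[C@:9]1(c2c(F)c(F)c(F)c(F)c2F)[C:7](CC#N)=[N:5][S:2][O:3]1`.

One partner holds a chain of three atoms, S2, N5 and C7, and C7 carries a cyanomethyl group. S2 bears a formal negative charge and N5 a formal positive charge. C7-N5 is drawn as a triple bond. In the other partner, C9 carries a methyl group and a pentafluorophenyl ring and is double-bonded to O3.

The step drawn here, read from left to right, is a 1,3-dipolar cycloaddition of a nitrile sulfide to a carbonyl group. This way round is one of two ways in which these two partners could add; calculation alone does not settle which way such partners take in an experiment.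

Reading across the arrow, two bonds form: C7-C9 and S2-O3. C9-O3 drops to a single bond, and C7-N5 is drawn as a double bond on the right-hand side. The product holds a five-membered ring. The atoms C9, C7, N5, S2 and O3 make up that ring. C9 now bears four groups: the methyl group, the pentafluorophenyl ring, C7 and O3. C7 keeps the cyanomethyl group, and S2 is bonded to N5 and O3. The formal charges on N5 and S2 are gone from the drawing.

The setting, unless another is named: electronic energy, B3LYP-D3(BJ)/def2-SVP, the gas phase, with a barrier measured from the complex of the two partners. Bond orders are Wiberg bond orders in the IAO basis.

What separates C7 from C9, and S2 from O3, near the opening of the stretch in which the bonds change, and what energy does that point carry? Once 3% of the stretch of the path in which the bonds change lies behind, the electronic energy at B3LYP-D3(BJ)/def2-SVP in the gas phase has come to 9.7 kcal/mol above the complex of the two partners; C7-C9 measures 2.59 Å (bond order 0.05), S2-O3 measures 2.72 Å (0.05).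

Where does the transition state lie? The transition state lies at 50% of the stretch of the path in which the bonds change.

How high does the transition state stand? In the calculation the step carries a 21.3 kcal/mol barrier in electronic energy above the complex of the two partners at B3LYP-D3(BJ)/def2-SVP in the gas phase. Beside it stands a 22.3 kcal/mol barrier in electronic energy above the complex of the two partners at ωB97M-V/def2-TZVP//B3LYP-D3(BJ)/def2-SVP in the gas phase.

Is the transition state early, central or late? At the transition state the two forming bonds stand, on average, at 41% of their change in bond order; under 40% counts as early and over 60% as late, so it is central; the per cent of the stretch measures something else, the place on the way.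

The path runs in one stage.

Look again at C7 and C9, and at S2 and O3, near the close of the stretch. Once 98% of the stretch of the path in which the bonds change lies behind, the electronic energy at B3LYP-D3(BJ)/def2-SVP in the gas phase has come to 0.2 kcal/mol above the complex of the two partners; C7-C9 measures 1.57 Å (bond order 0.92), S2-O3 measures 1.94 Å (0.76).

From the point at 98% of that stretch the energy has 8.3 kcal/mol yet to fall to the minimum at the product end of the path. The calculation gives a reaction energy that comes to -8.1 kcal/mol in electronic energy between the minima at the two ends of the path at B3LYP-D3(BJ)/def2-SVP in the gas phase. This step's reaction energy is better taken from ωB97M-V/def2-TZVP, which on the same geometries gives -22.2 kcal/mol.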